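At the reactant end of the path, before any bond has started to change, there are two molecules: `CS/[CH:10]=[CH:7]/C` and `C[C:9](=[O:8])[O:3][OH:2]`. The step as drawn, with its reacting atoms labelled, is `CS/[CH:10]=[CH:7]/C.C[C:9](=[O:8])[O:3][OH:2]>>CS[C@@H:10]1[C@@H:7](C)[O:2]1.C[C:9]([OH:8])=[O:3]`. The step drawn here, read from left to right, is an epoxidation of an alkene by a peracid (the Prilezhaev reaction).

The alkene has C7 and C10 at its double bond. C10 carries one hydrogen and a methylsulfanyl group, attached through its sulfur atom. C7 carries one hydrogen and a methyl group. Each alkene carbon thus bears one substituent, and the two ends differ: sulfur stands directly on C10, while carbon stands directly on C7.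

The peracid is peroxyacetic acid. Its carbonyl carbon, C9, carries a methyl group, is double-bonded to O8 and is single-bonded to O3. O3 is joined to O2, and O2 carries H2. Read along the chain, the atoms run C9, O3, O2, H2, with O8 standing on C9 as the carbonyl oxygen. The atom that reaches the alkene, O2, is the outer oxygen of this chain, and the atom that receives H2, O8, is the carbonyl oxygen.

Three bonds form in this step. Two of them join O2 to the alkene carbons: C7-O2 and C10-O2. The third is H2-O8. Two bonds break: O2-O3, which releases O2 from the peracid, and O2-H2, which releases H2 from O2. Three further bonds change their order. C7-C10 drops to a single bond. O3-C9 rises to a double bond. C9-O8 drops to a single bond. Eight bonds are therefore involved, spread over the five heavy atoms and the one hydrogen of the reacting framework and the carbon C9.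

Two products stand at the far end of the drawing. The epoxide `CS[C@H:10]1[O:2][C@@H:7]1C` contains a three-membered ring. Its ring atoms are C10, C7 and O2, and the methylsulfanyl group remains on C10 while the methyl group remains on C7. The other product is acetic acid, `C[C:9](=[O:3])[OH:8]`, in which O8 carries the former H2 and O3 is the carbonyl oxygen.

Energies are electronic, at B3LYP-D3(BJ)/def2-SVP in the gas phase, counted from the complex of the two partners; how far a bond has come means the share made of its change in Wiberg bond order between the path's two ends. The step has a barrier of 15.4 kcal/mol and a reaction energy of -53.8 kcal/mol. The saddle point has C7-O2 at 2.01 Å (bond order 0.33), C10-O2 at 2.41 Å (bond order 0.14), H2-O8 at 1.71 Å (bond order 0.12), O2-H2 at 0.99 Å (bond order 0.75) and O2-O3 at 1.81 Å (bond order 0.53). There the several forming and breaking bonds have come 22% of their way on the mean; in its class, 120 steps computed alike, the median is 28% and eight of ten lie between 23% and 32%: this step lies at the lower edge of that span, within a point of its end. Halved at the median of their reaction energies, -52.6 kcal/mol, these steps show a median of 27% at the saddle points of the more downhill half and of 29% in the other half: in this class the bonds have come less far at the saddle points of the more downhill steps; this step is of the more downhill half. Three classes, computed alike and ordered by their median reaction energies, each with that median and, behind it, the median of how far the bonds have come at its saddle points: this step's class, 120 steps: -52.6 kcal/mol, 28%; a loss of carbon dioxide from a beta-lactone ([2+2] cycloreversion to an alkene), 142 steps: -14.7 kcal/mol, 59%; a Cope rearrangement, 509 steps: -2.0 kcal/mol, 49%. In this step's class the bonds have come within 5 points of the class's median in eight of ten or more of the steps: so much to allow for on a next step of the class; less far the more downhill that next step is.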